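Question: how high is the barrier of the step `[H]/N=[CH:8]\[CH:9](O)[C:1](=[O:3])[NH:2]C>>O[CH:9]=[C:1]=[O:3].[H]/N=[CH:8]\[NH:2]C`, and what is to be allowed for on a next step of its class? N2-C8 has to be made, and C9-C8 and N2-C1 have to be broken. In this step, as in every member of its class, a carbon-nitrogen bond forms, a carbon-carbon bond breaks, a carbon-nitrogen bond breaks and a carbon-carbon single bond becomes a double bond; the members are steps that start from one molecule, all from two public data sets and recomputed here. For the class it counts which bonds change and which of them share an atom, nothing else in the molecule; no member has more than 10 non-hydrogen atoms. The reactant, `[H]/N=[CH:8]\[CH:9](O)[C:1](=[O:3])[NH:2]C`, is one molecule with a three-carbon chain ending in a secondary amide. C1 is the amide carbon: it bears O3 as its carbonyl oxygen and N2 as its nitrogen, and N2 carries a hydrogen and a methyl group. C9, the middle carbon of the chain, bears a hydroxyl group and a hydrogen and stands between C1 and C8. C8 is an imine carbon, with a hydrogen of its own and a double bond to a nitrogen that has no label and bears one hydrogen. Beyond the three bonds already named, C9-C1 rises to a double bond. Two molecules come out of the one. One is hydroxyketene, `[O:3]=[C:1]=[CH:9]O`, in which C1 now bears C9 and O3 alone. The other is an amidine, `[H]/N=[CH:8]\[NH:2]C`, in which C8 now bears N2 in place of C9, beside its imine nitrogen. At the saddle point four of the five labelled atoms form a ring, and the fifth lies outside it. Gas phase, electronic energies, barriers from the minimum at the reactant end of the path; the geometries come from B3LYP-D3(BJ)/def2-SVP. From B3LYP-D3(BJ)/def2-SVP to ωB97M-V/def2-TZVP this step's barrier goes from 73.0 kcal/mol to 77.2 kcal/mol: by +4.2 kcal/mol. Its class, 419 steps computed alike, has a median of +3.8 kcal/mol for that change, with eight of ten from +0.7 kcal/mol to +7.7 kcal/mol: this step lies inside that span. Here the allowance outweighs the class's median move, +3.8 kcal/mol; take the barrier at B3LYP-D3(BJ)/def2-SVP of a next step computed alike and add the median of its class; the barrier at ωB97M-V/def2-TZVP should lie within 3.9 kcal/mol of that: the sum lay that near in eight of ten or more of the steps counted. This step's own barriers, 73.0 kcal/mol at B3LYP-D3(BJ)/def2-SVP and 77.2 kcal/mol at ωB97M-V/def2-TZVP, differ by 4.2 kcal/mol; the sum with the median, 76.8 kcal/mol, is 0.4 kcal/mol off, within the allowance. This step is itself among the 419 steps counted.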